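The forecaster saw the structures and the bonds that change, and it saw the level and the medium. It saw no number of the calculation: no energy, no distance and no bond order. The step as drawn is `FC(F)[CH2:7][OH:9].COc1ccccc1[C:6](C(F)(F)F)=[O:8]>>FC(F)[CH:7]=[O:9].COc1ccccc1[C@H:6](C(F)(F)F)[OH:8]`.

The step drawn here, read from left to right, is an uncatalysed transfer of two hydrogens from an alcohol to a carbonyl group.

Partner A is `[OH:9][CH2:7]C(F)F`, which bears H9, H7, C7 and O9, and partner B is `COc1ccccc1[C:6](=[O:8])C(F)(F)F`, which bears C6 and O8.

Reading the drawing atom by atom, C7 carries O9 and a difluoromethyl group, and H9 sits on O9. C6 is the carbonyl carbon of partner B. It is bonded to O8, to a trifluoromethyl group and to a benzene ring with a methoxy group in the ortho position. H7-C7 and O9-H9 break, while H7-C6 and H9-O8 form. C6-O8 drops to a single bond and C7-O9 rises to a double bond.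

The forecaster pictured H7 going over as a hydride and H9 going over as a proton in a single motion. It reasoned that the trifluoromethyl group would make C6 very ready to accept the hydride. It also reasoned that the difluoromethyl group next to C7 would make partner A a reluctant donor. The forecaster judged that the eager acceptor would pull the barrier of a thermal double hydrogen transfer down and that the reluctant donor would push it up. The forecaster inferred a single value for the barrier above the complex of the two partners. For the geometry, H7 should sit roughly midway between the two carbons. The forecaster reasoned that the pull of C6 would leave the forming bond H7-C6 still longer than the breaking bond H7-C7. The forecaster concluded that both distances near the midpoint and a step close to thermoneutral would make the transition state central.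

Now for the calculation, starting with the energy scale: energies are given in electronic energy at ωB97X-D/def2-SVP//B3LYP-D3(BJ)/def2-SVP in the gas phase and a barrier is counted from the complex of the two partners, unless something else is named. The path runs in one stage. The overall change comes to a 3.3 kcal/mol reaction energy in electronic energy between the minima at the two ends of the path at ωB97X-D/def2-SVP//B3LYP-D3(BJ)/def2-SVP in the gas phase. One figure for the climb is a 19.5 kcal/mol barrier in electronic energy above the separated molecules at B3LYP-D3(BJ)/def2-SVP in the gas phase. The other is a 33.5 kcal/mol barrier in electronic energy above the complex of the two partners at ωB97X-D/def2-SVP//B3LYP-D3(BJ)/def2-SVP in the gas phase. The blind forecast of 30.0 kcal/mol for the barrier in electronic energy above the complex of the two partners at ωB97X-D/def2-SVP//B3LYP-D3(BJ)/def2-SVP in the gas phase lies 3.5 kcal/mol under the calculated value.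

Bending the two molecules into place has a price. The electronic distortion energy of partner A at B3LYP-D3(BJ)/def2-SVP in the gas phase, 48.7 kcal/mol, is larger than that of partner B, 17.1 kcal/mol. Once bent, the partners meet with an electronic interaction energy of -46.2 kcal/mol between the two distorted partners at the transition state at B3LYP-D3(BJ)/def2-SVP in the gas phase.

A chemist would also look at the orbitals each molecule brings to the encounter. Partner A brings the HOMO of partner A at -7.9 eV at B3LYP-D3(BJ)/def2-SVP and the LUMO of partner A at 0.9 eV at B3LYP-D3(BJ)/def2-SVP. Partner B brings the HOMO of partner B at -6.7 eV at B3LYP-D3(BJ)/def2-SVP and the LUMO of partner B at -2.2 eV at B3LYP-D3(BJ)/def2-SVP. The gap from the HOMO of partner A to the LUMO of partner B at B3LYP-D3(BJ)/def2-SVP, 5.8 eV, is smaller than the gap from the HOMO of partner B to the LUMO of partner A at B3LYP-D3(BJ)/def2-SVP, 7.6 eV.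

Next come the distances, beginning on the carbon side. The new carbon-hydrogen bond shows an H7-C6 distance of 1.10 Å at the product end of the path and an H7-C6 distance of 1.35 Å at the transition state. The forecast of 1.38 Å for H7-C6 is 0.03 Å longer than the calculated value and counts as a hit.

The departing side of the same hydrogen shows an H7-C7 distance of 1.11 Å at the reactant end of the path and an H7-C7 distance of 1.33 Å at the transition state. The forecast of 1.32 Å for H7-C7 is 0.01 Å shorter than the calculated value and counts as a hit.

The oxygen side of the ring of atoms has an O9-H9 distance of 1.20 Å and an H9-O8 distance of 1.19 Å. Watched along the path, along the path O9-H9 and H7-C7 change together, and along the path H9-O8 and H7-C6 change together.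

Distances give one view of the saddle point, and bond orders give another. Here by bond order is meant the Wiberg bond order in the IAO basis, at B3LYP-D3(BJ)/def2-SVP. For the carbon and oxygen bonds to the incoming hydrogens, the bond order of H7-C6 at the transition state, 0.44, and that of H9-O8, 0.44, are about the same. For the bonds to the outgoing hydrogens, the bond order of H7-C7 at the transition state, 0.46, and that of O9-H9, 0.43, are about the same. The two carbon-oxygen bonds stand at a bond order of 1.32 for C7-O9 at the transition state and a bond order of 1.29 for C6-O8. On average the four forming and breaking bonds stand at 50% of their change in bond order, and H7-C6, H9-O8, H7-C7 and O9-H9 are about equally far along at the transition state.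

As for the place of the saddle point on the path, the blind forecast that the transition state would be central holds: the saddle point is central.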